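Which number should I quote as the barrier of this step?

Begin with the drawing: `CCC=[C:9]=[O:5].CO[CH:4]=[C:6]=O>>CC/C=[C:9]1\[O:5][C:6](=O)[C@@H:4]1OC`. On the left, the first molecule has an ethyl group on the carbon next to C9, and C9 is doubly bonded to O5. In the second molecule, C4 bears a methoxy group and a hydrogen, and C6 next to it carries its own oxygen. The product holds a four-membered ring. C9, O5, C6 and C4 are its members, the methoxy group stays on C4, and C9 keeps a double bond to the carbon that bears the ethyl group. Two bonds form: C4-C9 is a new bond, and so is C6-O5. C4-C6 drops to a single bond, and C9-O5 drops to a single bond.

The step drawn here, read from left to right, is a [2+2] cycloaddition of two ketenes to a 4-alkylidene beta-lactone (the diketene type).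

How high is the saddle point between these molecules? And what happens to that height when the kind of energy changes?

We need a convention before any height: the level is ωB97M-V/def2-TZVP//B3LYP-D3(BJ)/def2-SVP in the gas phase and the energies are given in electronic energy, unless something else is named; a barrier is counted from the separated molecules. The calculation finds a 14.7 kcal/mol barrier in electronic energy above the separated molecules at ωB97M-V/def2-TZVP//B3LYP-D3(BJ)/def2-SVP in the gas phase. That is one correct answer to your question, and the same saddle point carries others.

Zero-point energy comes in next, and with it the step shows a 16.0 kcal/mol barrier in electronic energy with zero-point energy above the separated molecules at ωB97M-V/def2-TZVP//B3LYP-D3(BJ)/def2-SVP in the gas phase. Seen as a shift, going from electronic energy to electronic energy with zero-point energy at B3LYP-D3(BJ)/def2-SVP in the gas phase raises the barrier, counted from the separated molecules, by 1.3 kcal/mol.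

The enthalpy of activation is the difference in enthalpy between the saddle point and the separated molecules. For this step, enthalpy places a 15.5 kcal/mol barrier in enthalpy above the separated molecules at ωB97M-V/def2-TZVP//B3LYP-D3(BJ)/def2-SVP in the gas phase on the path. Seen the same way, going from electronic energy to enthalpy at B3LYP-D3(BJ)/def2-SVP in the gas phase moves the barrier, counted from the separated molecules, by 0.8 kcal/mol, which counts as about the same.

Free energy is the next kind, and here the step has a 28.3 kcal/mol barrier in free energy (harmonic, 1 atm) above the separated molecules at ωB97M-V/def2-TZVP//B3LYP-D3(BJ)/def2-SVP in the gas phase. As a shift, going from electronic energy to free energy (harmonic, 1 atm) at B3LYP-D3(BJ)/def2-SVP in the gas phase raises the barrier, counted from the separated molecules, by 13.5 kcal/mol. With the low modes treated after Grimme, the step shows a 28.9 kcal/mol barrier in free energy (low modes after Grimme, 1 atm) above the separated molecules at ωB97M-V/def2-TZVP//B3LYP-D3(BJ)/def2-SVP in the gas phase.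

The standard state is the final choice to look at. With the harmonic treatment, the step then has a 26.4 kcal/mol barrier in free energy (harmonic, 1 M) above the separated molecules at ωB97M-V/def2-TZVP//B3LYP-D3(BJ)/def2-SVP in the gas phase. With the Grimme treatment, it has a 27.0 kcal/mol barrier in free energy (low modes after Grimme, 1 M) above the separated molecules at ωB97M-V/def2-TZVP//B3LYP-D3(BJ)/def2-SVP in the gas phase.

So much for the saddle point; now the end of the path, where the ring stands closed.

The step has a reaction energy in electronic energy between the minima at the two ends of the path at B3LYP-D3(BJ)/def2-SVP in the gas phase that comes to -34.4 kcal/mol. It also has a reaction energy in electronic energy between the minima at the two ends of the path at ωB97M-V/def2-TZVP//B3LYP-D3(BJ)/def2-SVP in the gas phase that comes to -36.9 kcal/mol.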